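`CC(=O)[CH2:9][C:3]#[N:7]`

Two bonds carry this step: C9-C3 breaks and C9-N7 forms. In the reactant `CC(=O)[CH2:9][C:3]#[N:7]` the methylene carbon C9, which also bears the acetyl group, is attached to the carbon end of the cyano group. In the product `CC(=O)[CH2:9][N+:7]#[C-:3]` the same methylene carbon is attached to N7, the triple bond between C3 and N7 is still drawn, N7 carries a formal positive charge and C3, now terminal, a formal negative one. Nothing is added and nothing leaves; the two-atom unit changes the end by which it is held. At the saddle point the reacting atoms C9, C3 and N7 form a ring of three atoms. The saddle point and the minima on both sides of it were optimised at B3LYP-D3(BJ)/def2-SVP in the gas phase, and every other level discussed below is a single point on those geometries.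

What remains open is a matter of numbers. How high is the barrier for moving C9 from one end of the unit to the other? How far does that number move when the level is changed while the geometries are kept? And what does the product cost against the reactant?

A convention is needed before any value is quoted: energies are given in electronic energy at B3LYP-D3(BJ)/def2-SVP in the gas phase, unless something else is named, and a barrier is counted from the minimum at the reactant end of the path. For the climb to the three-membered arrangement, the calculations give the following: the barrier in electronic energy above the minimum at the reactant end of the path in the gas phase, always with the saddle point and the minima on both sides as optimised at B3LYP-D3(BJ)/def2-SVP, comes to 63.8 kcal/mol at B3LYP-D3(BJ)/def2-SVP, 64.2 kcal/mol at B3LYP/def2-SVP, 59.2 kcal/mol at M06-2X/def2-TZVP and 58.4 kcal/mol at ωB97M-V/def2-TZVP.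

The reaction energies belong in a paragraph of their own. At the geometry's own level the calculation gives a reaction energy of 20.6 kcal/mol in electronic energy between the minima at the two ends of the path at B3LYP-D3(BJ)/def2-SVP in the gas phase. With the dispersion term left out, the result is a reaction energy of 20.9 kcal/mol in electronic energy between the minima at the two ends of the path at B3LYP/def2-SVP//B3LYP-D3(BJ)/def2-SVP in the gas phase. The next single point yields a reaction energy of 20.4 kcal/mol in electronic energy between the minima at the two ends of the path at M06-2X/def2-TZVP//B3LYP-D3(BJ)/def2-SVP in the gas phase. The remaining one yields a reaction energy of 20.8 kcal/mol in electronic energy between the minima at the two ends of the path at ωB97M-V/def2-TZVP//B3LYP-D3(BJ)/def2-SVP in the gas phase.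

The shifts of the barrier against the geometry's own level can now be taken in the same order. As for the dispersion term, at B3LYP-D3(BJ)/def2-SVP, in electronic energy, the D3(BJ) dispersion term moves the barrier, counted from the minimum at the reactant end of the path, by 0.3 kcal/mol, which counts as about the same. For the next level, the calculation shows that going from B3LYP-D3(BJ)/def2-SVP to M06-2X/def2-TZVP//B3LYP-D3(BJ)/def2-SVP, in electronic energy in the gas phase, lowers the barrier, counted from the minimum at the reactant end of the path, by 4.6 kcal/mol. For this one saddle point, the remaining comparison is that going from B3LYP-D3(BJ)/def2-SVP to ωB97M-V/def2-TZVP//B3LYP-D3(BJ)/def2-SVP, in electronic energy in the gas phase, lowers the barrier, counted from the minimum at the reactant end of the path, by 5.4 kcal/mol.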